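`C=C[CH2:2][CH2:1][S@:5](C)=[O:3]`

Three bonds have to be made or broken here, H2-O3, H2-C2 and C1-S5, and all three stand in the reaction as drawn: `C=C[CH2:2][CH2:1][S@:5](C)=[O:3]>>C=C[CH:2]=[CH2:1].C[S:5][OH:3]`. As drawn, from left to right, this step is a sulfoxide syn elimination.

The reactant `C=C[CH2:2][CH2:1][S@:5](C)=[O:3]` is a single open-chain molecule, with the sulfoxide group at one end and a vinyl group at the other. No atom in it carries a formal charge as drawn. Its sulfur atom, S5, is bonded to three atoms: the carbon of a methyl group, the oxygen O3 and the methylene carbon C1. The drawing gives S5 a defined configuration, which makes it the one stereocentre of the molecule. O3 is terminal: it is bonded to S5 alone, by a drawn double bond, and it bears no hydrogen. C1 is bonded to S5 and to C2 and carries two hydrogens. C2, another methylene carbon, is bonded to C1 and to the vinyl group and carries two hydrogens, of which H2 is the one that moves. Along the chain of bonds, O3 is joined to the former H2 through S5, C1 and C2. The methyl group on sulfur and the vinyl group on C2 carry no reacting atoms.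

Two bonds break, H2-C2 and C1-S5, and one forms, H2-O3. C2-C1, a single bond in the reactant, rises to a double bond. One molecule gives two. The new double bond stands beside the vinyl group in the diene `C=C[CH:2]=[CH2:1]`, where C1 is a methylene end and C2 bears one hydrogen. In `C[S:5][OH:3]` the new bond is that from O3 to H2, and S5 bears the methyl group and a singly bonded O3.

In this class one molecule passes through the saddle point; level, geometries and harmonic frequencies: B3LYP-D3(BJ)/def2-SVP; an ideal gas, 298.15 K, 1 atm; barriers count from the reactant at its lowest located minimum. The Gibbs free energy of activation is the electronic barrier plus the changes in zero-point energy and thermal enthalpy, plus the entropy term, which is minus the temperature times the change in entropy. A correction of -3.9 kcal/mol leads from 22.1 kcal/mol in electronic energy to 18.2 kcal/mol in free energy. In the 66 reactions counted for this class the median correction is -4.0 kcal/mol, four in five from -4.8 kcal/mol to -3.1 kcal/mol; here it lies inside that range. A margin of 0.9 kcal/mol around the electronic barrier less 4.0 kcal/mol took in at least four in five of these reactions: keep it for a further reaction. 22.1 kcal/mol less 4.0 kcal/mol leaves 18.1 kcal/mol; computed: 18.2 kcal/mol; the gap, 0.1 kcal/mol, lies inside the margin. B3LYP-D3(BJ)/def2-SVP puts this step's electronic barrier too low: on the same geometries ωB97M-V/def2-TZVP gives 33.6 kcal/mol.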